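`C[N+:1](=[CH2:5])[CH2-:7].CS[C:6]#[C:3]C>>CS[C:6]1=[C:3](C)[CH2:5][N:1](C)[CH2:7]1`

`C=C/[CH:5]=[N+:1](\C)[CH2-:7].CS[C:6]#[C:3]C>>C=C[C@H:5]1[N:1](C)[CH2:7][C:6](SC)=[C:3]1C`

One class holds both reactions shown: taken from left to right as drawn, either one is a 1,3-dipolar cycloaddition of an azomethine ylide to an alkyne.

One hydrogen on C5 of the ylide in the hydrogen member is a vinyl group in the vinyl member, and that is the single change between the two drawings. On the left of each arrow stand two molecules. One is the ylide: N1 carries a methyl group and a positive charge, with a double bond to C5 and a single bond to C7, and C7 carries the negative charge. The other is an alkyne, the same one in both members, with a methylthio group on C6 and a methyl group on C3. On the right stands one neutral molecule with a ring of five atoms, running N1, C5, C3, C6, C7 and back to N1. Two bonds are new: C5-C3 and C7-C6. No link between two of these atoms is gone outright. The C5-N1 double bond drops to a single bond, and the C3-C6 triple bond becomes a double bond. The vinyl group sits directly on C5, an atom whose bonds change, on the left-hand side and on the right-hand side. In the vinyl member's ring, C5 bears that group and one hydrogen, between N1 and C3.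

The same structures, those optimised in the gas phase, are used in both media; the level B3LYP-D3(BJ)/def2-SVP and electronic energy are common to the four reaction energies; right-hand side less left-hand side, taken between the separate, relaxed molecules of the two sides: that is either member's reaction energy; lower means more negative or less positive, and a lower member is named only where the two differ by more than 1.0 kcal/mol. Taken in the gas phase, the reaction energy is -85.5 kcal/mol in the hydrogen member's case and -77.6 kcal/mol in the vinyl member's, so that the hydrogen member lies 7.9 kcal/mol lower. For the reaction energy in a conductor-like polarizable continuum model of toluene the calculation returns -83.6 kcal/mol for the hydrogen member and -75.1 kcal/mol for the vinyl member: the hydrogen member is lower in reaction energy by 8.5 kcal/mol. The vinyl member's reaction energy less the hydrogen member's equals the energy of an exchange on paper, in which the vinyl member's reaction runs forwards and the hydrogen member's backwards. As the medium changes, the hydrogen member's reaction energy shifts by +1.9 kcal/mol, the vinyl member's by +2.5 kcal/mol; the difference reads +7.9 kcal/mol in the gas phase and +8.5 kcal/mol in the conductor-like model of toluene and so changes by 0.6 kcal/mol. For 545 pairs from 374 reactions of the class, by size, reaction energies shift by 2.3 kcal/mol in the median and differences change by 0.4 kcal/mol; eight in ten differences change by no more than 0.8 kcal/mol; of 468 pairs with a lower member in the gas phase, that member is still the lower in the conductor-like model of toluene in 462, the other one in none, and the call is too close in 6; that count includes this pair. For a pair of the class that was not counted, the difference in the gas phase serves as the estimate in the conductor-like model of toluene, to within 0.8 kcal/mol eight times out of ten; the ranking is kept in 462 of 468 ranked pairs; for a single reaction energy the median shift is 2.3 kcal/mol, two times the difference's 0.4 kcal/mol or more; whether the continuum model is right in itself, these counts do not say. This pair: a change of 0.6 kcal/mol in the difference, within the 0.8 kcal/mol that covers eight pairs in ten; the ranking is the same both times: the hydrogen member lies lower in the gas phase and in the conductor-like model of toluene.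

How often such an estimate holds was counted on some computed cases of the class; for further cases it may hold less often.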